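Notes to self on this one. Two groups hang on a four-membered ring of one nitrogen and three carbons: a methyl group and a pentafluorophenyl group. The whole step as drawn: `C[C@@H:8]1[CH2:5][C:7](c2c(F)c(F)c(F)c(F)c2F)=[N:2]1>>C/[CH:8]=[N:2]/[C:7](c1c(F)c(F)c(F)c(F)c1F)=[CH2:5]`.

Left side, label by label. The pentafluorophenyl group sits on C7, and C7 carries the one double bond of the ring, the one to N2. The methyl group sits on C8, which is joined to N2 on one side and to C5 on the other. C8 also bears a hydrogen and is the stereocentre of the reactant. C5 is a plain methylene that links C7 and C8 and has no substituent of its own.

Right side. The ring is gone, and an open chain runs from the methyl group through C8, N2 and C7 to C5. One molecule goes in, one comes out, and no atom enters or leaves. No hydrogen changes its place either. Comparing the two sides, one ring bond has to go: C5-C8 breaks. No new bond forms between atoms that were apart in the reactant. The rest is a shift of bond orders along the same skeleton: C5-C7 rises to a double bond, N2-C8 rises to a double bond, and C7-N2 drops to a single bond.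

Now look at what that leaves. The product has two double bonds joined through the single bond C7-N2. The pentafluorophenyl group stays on C7, and C5 is now a methylene end. The methyl group stays on C8, which has three neighbours in the product and is no stereocentre any more. The product is drawn as the E isomer about N2-C8, with the methyl group and C7 on opposite sides.

Each number in a solvent rests on single points at the gas-phase geometries, in electronic energy at B3LYP-D3(BJ)/def2-SVP, and is set against the gas phase; the barrier is counted from the minimum at the reactant end of the path; up to 0.5 kcal/mol counts as about the same. The calculation finds a barrier of 32.6 kcal/mol in the gas phase for the opening of this ring. The conductor-like model raises the barrier by 0.2 kcal/mol in acetonitrile and raises it by 0.1 kcal/mol in toluene: both count as about the same as in the gas phase. SMD raises the barrier by 1.0 kcal/mol in acetonitrile and raises it by 0.7 kcal/mol in toluene. For acetonitrile SMD leaves the barrier 0.8 kcal/mol above the conductor-like model's, the larger of the two gaps between the models. By charge is meant the IAO charge. The labelled atoms are the ring nitrogen N2 and the ring carbons C5, C7 and C8 of the reactant as drawn; at them C5-C8 breaks, C5-C7 and N2-C8 rise to double bonds, and C7-N2 drops to a single bond. At the transition state the labelled atoms bear about as much charge, signs aside, as at the reactant end of the path. In every 100 steps computed alike whose labelled atoms bear about as much charge, signs aside, at the transition state, acetonitrile in the conductor-like model lowers the barrier in 48, raises it in 17 and leaves it about the same in 35: this step belongs to the 35 with about the same barrier; in SMD acetonitrile raises this step's barrier.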